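Notes to self on the cycloaddition of the cyano-substituted furan with the trifluoromethyl vinyl ketone. What the forecaster had in front of it: the two drawn structures, the list of bonds that change, the shape of the saddle point (a ring of six reacting atoms, exo, s-cis), the level and the medium. What it did not have: any energy, any length, any bond order from the calculation.

Names before anything else: partner A is `N#C[c:9]1[cH:3][cH:6]o[cH:8]1`, which bears C3, C6, C8 and C9, and partner B is `[CH2:1]=[CH:4]C(=O)C(F)(F)F`, which bears C1 and C4. The full reaction with labels is `N#C[c:9]1[cH:3][cH:6]o[cH:8]1.O=C(C(F)(F)F)[CH:4]=[CH2:1]>>N#C[C:9]1=[CH:3][C@@H:6]2O[C@H:8]1[C@@H:4](C(=O)C(F)(F)F)[CH2:1]2`. Reading the drawing: C6 and C8 are the two ring carbons next to the ring oxygen, and C9 carries the cyano group. C1 is the methylene end of the alkene, and C4 carries the ketone. C6-C1 forms and C8-C4 forms, and the ring oxygen ends up as a bridge in the bicyclic product. C3-C9 rises to a double bond. C6-C3 drops to a single bond, C9-C8 drops to a single bond, and C1-C4 drops to a single bond.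

Now the reasoning from the structures alone. The forecaster reasoned that the trifluoromethyl ketone pulls electron density away from C1, so that C1 should be the most electrophilic site of the alkene. It expected the bond from C1 to C6 to be the tighter of the two new bonds at the saddle point. The forecaster thought that C4 would be the less electrophilic end, so that the bond from C4 to C8 should still be the more stretched one. On the barrier, the forecaster argued that the cyano group would take electron density out of the furan and should make it a poorer nucleophile. It also reasoned that the furan would be a reluctant four-carbon component, since the stabilisation of its ring would have to be partly given up on the way. Against that, the forecaster judged that the alkene would be strongly activated by its ketone. On the position of the saddle point, the forecaster pictured a furan ring still largely intact and new bonds only partly made, and it guessed a central transition state.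

On to the optimised saddle point, geometry before energy. The bond at the methylene end comes out with C6-C1 measuring 1.93 Å at the transition state. The forecast of 2.15 Å for C6-C1 came out 0.22 Å too long. At the ketone-bearing carbon the structure shows C8-C4 measuring 2.39 Å. For this second distance, the forecast of 2.45 Å for C8-C4 came out 0.06 Å too long, which counts as a hit.

How far along are the two bonds? A convention is needed here: charges are IAO charges and bond orders are Wiberg bond orders in the IAO basis, at B3LYP-D3(BJ)/def2-SVP. By that count, C6-C1 stands at 57% of its change in bond order at the transition state, and C8-C4 stands at 30% of its change in bond order. Averaged, the two forming bonds have made 44% of their change in bond order on average. Where that puts the saddle point: the blind forecast that the transition state would be central holds: the transition state is central.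

Energy comes next, again with its convention: unless something else is named, an energy here is an electronic energy at ωB97M-V/def2-TZVP on geometries from B3LYP-D3(BJ)/def2-SVP in the gas phase, and a barrier is counted from the separated molecules. The transition state computed for this step is the exo one; the endo one lies lower in energy. The geometry level by itself gives a barrier in electronic energy above the separated molecules at B3LYP-D3(BJ)/def2-SVP in the gas phase that comes to 12.5 kcal/mol. The single point on that geometry yields a barrier in electronic energy above the separated molecules at ωB97M-V/def2-TZVP//B3LYP-D3(BJ)/def2-SVP in the gas phase that comes to 17.3 kcal/mol. The blind forecast of 17.5 kcal/mol for the barrier in electronic energy above the separated molecules at ωB97M-V/def2-TZVP//B3LYP-D3(BJ)/def2-SVP in the gas phase came out 0.2 kcal/mol too high, which counts as a hit.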